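Which groups sit on the reacting atoms in `CC[CH:1]=[N+:2]=[N-:3].COC(=O)[C:8]#[C:9]C(F)(F)F>>CC[C@@H:1]1[N:2]=[N:3][C:9](C(F)(F)F)=[C:8]1C(=O)OC`? The step drawn here, read from left to right, is a 1,3-dipolar cycloaddition of a diazo compound to an alkyne.

On the diazo side, C1 carries an ethyl group and one hydrogen, and it stands at the carbon end of the chain C1, N2, N3. N2 bears the formal positive charge, and N3, the terminal atom of that chain, bears the formal negative charge. In the alkyne, C8 carries a methyl ester group, bonded through the carbonyl carbon, and C9 carries a trifluoromethyl group. Neither alkyne carbon bears a hydrogen.

What stands on the other side? One molecule, with a ring of five atoms, joined in the order C1, N2, N3, C9, C8. The ring holds two double bonds, one between N2 and N3 and one between C9 and C8. The product has no formal charges. C1 has four different neighbours, namely the ethyl group, a hydrogen, N2 and C8, and it is drawn with one configuration.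

Which bonds are new? Two bonds form. C1-C8 joins the carbon of the diazo compound to the alkyne carbon with the ester group. N3-C9 joins the terminal nitrogen to the alkyne carbon with the trifluoromethyl group.

Which bonds are gone? No bond breaks as drawn. C1-N2, a double bond in the diazo compound, drops to a single bond. C8-C9, a triple bond in the alkyne, is drawn as a double bond in the product.

Both levels are run on one set of geometries, from B3LYP-D3(BJ)/def2-SVP; a reaction energy is the difference between the separate, relaxed molecules of the two sides; the comparison is of electronic energies in the gas phase.

This step's reaction energy is -63.9 kcal/mol at B3LYP-D3(BJ)/def2-SVP and -66.4 kcal/mol at ωB97M-V/def2-TZVP: a shift of -2.5 kcal/mol.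

In this class, with 479 steps counted, the same change of level shifts the reaction energy by -2.4 kcal/mol in the median, by -4.2 kcal/mol to -0.6 kcal/mol in eight of ten; among those counted, this step lies inside that span.

As to a further step of the class, the estimate of the reaction energy at ωB97M-V/def2-TZVP is the value at B3LYP-D3(BJ)/def2-SVP less 2.4 kcal/mol, with a margin of 1.8 kcal/mol (how far the span above reaches from its median); such a margin covers the move from one level to the other and says nothing of the error left at the second.

This step by the rule: -63.9 kcal/mol less 2.4 kcal/mol comes to -66.3 kcal/mol; at ωB97M-V/def2-TZVP the calculation gives -66.4 kcal/mol, a gap of 0.1 kcal/mol, inside the margin.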